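A: The step as drawn is `C[C@@H:2]1[C:4](C(F)(F)F)=[CH:1][CH2:9][S:3]1(=O)=O>>C/[CH:2]=[C:4](/C(F)(F)F)[CH:1]=[CH2:9].O=[S:3]=O`. C2 carries a methyl group, C4 carries the trifluoromethyl group, and S3, bonded to C2 and C9, carries two oxygens.

B: Which bonds go?

A: C2-S3 and C9-S3 break. The step drawn here, read from left to right, is a cheletropic loss of sulfur dioxide from a 3-sulfolene to a diene.

B: What did a forecast from the structures alone say about the climb?

A: The forecaster reasoned that the methyl group made C2 secondary and C2-S3 weaker. It expected cleavage of that bond to be a little easier. It reasoned that the trifluoromethyl group would cost the diene something but not drastically. It expected a barrier somewhat under that of the unsubstituted parent.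

B: And for the end of the step?

A: The forecaster reasoned that two carbon-sulfur single bonds were traded for diene conjugation and free sulfur dioxide. It expected a slightly uphill step in electronic energy, with the more substituted alkene from the methyl group tempering that.

B: Then to the numbers. What do they refer to?

A: Unless something else is named, an energy here is an electronic energy at ωB97M-V/def2-TZVP on geometries from B3LYP-D3(BJ)/def2-SVP in the gas phase, and a barrier is counted from the reactant at its lowest located minimum.

B: How high is the climb?

A: The calculation arrives at a barrier of 38.1 kcal/mol in electronic energy above the reactant at its lowest located minimum at ωB97M-V/def2-TZVP//B3LYP-D3(BJ)/def2-SVP in the gas phase. The blind forecast of 31.0 kcal/mol for the barrier in electronic energy above the reactant at its lowest located minimum at ωB97M-V/def2-TZVP//B3LYP-D3(BJ)/def2-SVP in the gas phase lies 7.1 kcal/mol under the calculated value.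

B: That is the bare figure. What stands next to it?

A: Next comes a barrier of 35.9 kcal/mol in electronic energy with zero-point energy above the reactant at its lowest located minimum at ωB97M-V/def2-TZVP//B3LYP-D3(BJ)/def2-SVP in the gas phase.

B: The enthalpy of activation is the difference in enthalpy between saddle point and reactant, meaning electronic energy plus zero-point and thermal terms. What does it come to here?

A: Here the calculation has a barrier of 36.4 kcal/mol in enthalpy above the reactant at its lowest located minimum at ωB97M-V/def2-TZVP//B3LYP-D3(BJ)/def2-SVP in the gas phase.

B: And free energy?

A: The harmonic treatment yields a barrier of 35.1 kcal/mol in free energy (harmonic, 1 atm) above the reactant at its lowest located minimum at ωB97M-V/def2-TZVP//B3LYP-D3(BJ)/def2-SVP in the gas phase, and the other standard state yields a barrier of 35.1 kcal/mol in free energy (harmonic, 1 M) above the reactant at its lowest located minimum at ωB97M-V/def2-TZVP//B3LYP-D3(BJ)/def2-SVP in the gas phase.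

B: What about the low modes?

A: Their treatment gives a barrier of 35.3 kcal/mol in free energy (low modes after Grimme, 1 atm) above the reactant at its lowest located minimum at ωB97M-V/def2-TZVP//B3LYP-D3(BJ)/def2-SVP in the gas phase and, on the other standard state, a barrier of 35.3 kcal/mol in free energy (low modes after Grimme, 1 M) above the reactant at its lowest located minimum at ωB97M-V/def2-TZVP//B3LYP-D3(BJ)/def2-SVP in the gas phase.

B: Same geometries, other methods?

A: With the saddle point and the minima on both sides kept as optimised at B3LYP-D3(BJ)/def2-SVP, the barrier in electronic energy above the reactant at its lowest located minimum in the gas phase comes to 23.8 kcal/mol at B3LYP-D3(BJ)/def2-SVP, 32.5 kcal/mol at M06-2X/6-311+G(d,p), 34.0 kcal/mol at ωB97X-D/6-311+G(d,p) and 38.1 kcal/mol at ωB97M-V/def2-TZVP.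

B: Measured against the geometry's own method?

A: Set against B3LYP-D3(BJ)/def2-SVP, M06-2X/6-311+G(d,p)//B3LYP-D3(BJ)/def2-SVP raises the barrier, counted from the reactant at its lowest located minimum, by 8.6 kcal/mol, both in electronic energy in the gas phase. Likewise, set against B3LYP-D3(BJ)/def2-SVP, ωB97X-D/6-311+G(d,p)//B3LYP-D3(BJ)/def2-SVP raises the barrier, counted from the reactant at its lowest located minimum, by 10.2 kcal/mol, both in electronic energy in the gas phase.

B: And a continuum around the molecule?

A: Going from the gas phase to a conductor-like polarizable continuum model of acetonitrile at B3LYP-D3(BJ)/def2-SVP, in electronic energy, raises the barrier, counted from the reactant at its lowest located minimum, by 1.4 kcal/mol, and going from the gas phase to the SMD (solvation model based on density) continuum model of acetonitrile at B3LYP-D3(BJ)/def2-SVP, in electronic energy, raises the barrier, counted from the reactant at its lowest located minimum, by 1.3 kcal/mol. For the other solvent, going from the gas phase to a conductor-like polarizable continuum model of toluene at B3LYP-D3(BJ)/def2-SVP, in electronic energy, moves the barrier, counted from the reactant at its lowest located minimum, by 0.8 kcal/mol, which counts as about the same, and going from the gas phase to the SMD (solvation model based on density) continuum model of toluene at B3LYP-D3(BJ)/def2-SVP, in electronic energy, moves the barrier, counted from the reactant at its lowest located minimum, by 0.6 kcal/mol, which counts as about the same.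

B: Where does the step lead?

A: It closes on a reaction energy of 12.7 kcal/mol in electronic energy between the minima at the two ends of the path at ωB97M-V/def2-TZVP//B3LYP-D3(BJ)/def2-SVP in the gas phase. Beside that stands a reaction energy of 0.9 kcal/mol in electronic energy between the minima at the two ends of the path at B3LYP-D3(BJ)/def2-SVP in the gas phase. The last figure is a reaction energy of 17.4 kcal/mol in electronic energy between the separate, relaxed molecules of the two sides at ωB97M-V/def2-TZVP//B3LYP-D3(BJ)/def2-SVP in the gas phase. The blind forecast of 6.0 kcal/mol for the reaction energy in electronic energy between the separate, relaxed molecules of the two sides at ωB97M-V/def2-TZVP//B3LYP-D3(BJ)/def2-SVP in the gas phase lies 11.4 kcal/mol under the calculated value.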